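The question asks how high the barrier of the step `Clc1ccccc1[N:5]=[N+:4]=[N-:7].N#CC[CH:9]=[CH2:6]>>N#CC[C@@H:9]1[N:5](c2ccccc2Cl)[N:4]=[N:7][CH2:6]1` is, and how that number depends on the way it is counted.

N5 is the azide nitrogen that bears the aryl ring, and a chlorine stands on the ring carbon neighbouring the one bonded to N5. N4 is the middle azide nitrogen and N7 the terminal one. C9 is the internal alkene carbon and carries the cyanomethyl group, while C6 is the methylene end. Two bonds must form, N5-C9 and N7-C6. C9-C6 drops to a single bond, and so does N5-N4. The step drawn here, read from left to right, is a 1,3-dipolar cycloaddition of an azide to an alkene.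

The forecaster judged this alkene unactivated and expected it to react slower than a strained or electron-poor partner. It reasoned that the cyano group one carbon away should exert only a mild inductive pull. It expected the ortho chlorine to make the azide slightly less reactive. The forecaster reasoned that two pi bonds become two sigma bonds in a stable ring, so it expected a step that clearly releases energy.

Here the level is ωB97M-V/def2-TZVP//B3LYP-D3(BJ)/def2-SVP in the gas phase, energies are told in electronic energy and a barrier is measured from the separated molecules, save where something else is named. The calculation gives a barrier of 17.1 kcal/mol in electronic energy above the separated molecules at ωB97M-V/def2-TZVP//B3LYP-D3(BJ)/def2-SVP in the gas phase. The blind forecast of 19.0 kcal/mol for the barrier in electronic energy above the separated molecules at ωB97M-V/def2-TZVP//B3LYP-D3(BJ)/def2-SVP in the gas phase was 1.9 kcal/mol too high, which counts as a hit.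

Zero-point energy enters next, and with it the saddle point stands at a barrier of 18.4 kcal/mol in electronic energy with zero-point energy above the separated molecules at ωB97M-V/def2-TZVP//B3LYP-D3(BJ)/def2-SVP in the gas phase. The enthalpy of activation is the difference in enthalpy between the saddle point and the starting molecules, which counts thermal energy and the pressure-volume term beside the electronic and zero-point energies. For this kind of energy the step has a barrier of 17.7 kcal/mol in enthalpy above the separated molecules at ωB97M-V/def2-TZVP//B3LYP-D3(BJ)/def2-SVP in the gas phase. Harmonic free energy brings a barrier of 31.8 kcal/mol in free energy (harmonic, 1 atm) above the separated molecules at ωB97M-V/def2-TZVP//B3LYP-D3(BJ)/def2-SVP in the gas phase. Low modes after Grimme then bring a barrier of 32.5 kcal/mol in free energy (low modes after Grimme, 1 atm) above the separated molecules at ωB97M-V/def2-TZVP//B3LYP-D3(BJ)/def2-SVP in the gas phase. At the other standard state the harmonic treatment has a barrier of 29.9 kcal/mol in free energy (harmonic, 1 M) above the separated molecules at ωB97M-V/def2-TZVP//B3LYP-D3(BJ)/def2-SVP in the gas phase. The Grimme treatment at that standard state has a barrier of 30.7 kcal/mol in free energy (low modes after Grimme, 1 M) above the separated molecules at ωB97M-V/def2-TZVP//B3LYP-D3(BJ)/def2-SVP in the gas phase.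

Up to here every count starts at the separated molecules. The two partners also form a complex, and from it the calculation reaches a barrier of 24.3 kcal/mol in electronic energy above the complex of the two partners at ωB97M-V/def2-TZVP//B3LYP-D3(BJ)/def2-SVP in the gas phase. In free energy the same zero gives a barrier of 26.9 kcal/mol in free energy (harmonic, 1 M) above the complex of the two partners at ωB97M-V/def2-TZVP//B3LYP-D3(BJ)/def2-SVP in the gas phase.

The path ends at the ring product `N#CC[C@H]1CN=NN1c1ccccc1Cl`. The step has a reaction energy that comes to -21.6 kcal/mol in electronic energy between the minima at the two ends of the path at ωB97M-V/def2-TZVP//B3LYP-D3(BJ)/def2-SVP in the gas phase. The step shows a reaction energy that comes to -16.2 kcal/mol in electronic energy between the minima at the two ends of the path at B3LYP-D3(BJ)/def2-SVP in the gas phase. The step reaches a reaction energy that comes to -33.3 kcal/mol in electronic energy between the separate, relaxed molecules of the two sides at ωB97M-V/def2-TZVP//B3LYP-D3(BJ)/def2-SVP in the gas phase. The blind forecast of -28.0 kcal/mol for the reaction energy in electronic energy between the separate, relaxed molecules of the two sides at ωB97M-V/def2-TZVP//B3LYP-D3(BJ)/def2-SVP in the gas phase was 5.3 kcal/mol too high.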